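The reacting atoms of this step sit in one short chain, and the groups on them can be read from the drawing: `[H]/N=C(N)\[C:4](=N/[H])[C:5](=[O:7])[NH:2]N>>[O+:7]#[C-:5].[H]/N=C(N)\[C:4](=N/[H])[NH:2]N`. Steps of two public data sets, computed anew, with the same pattern of forming, breaking and order-changing bonds between the same elements make up its class. In the reactant, `[H]/N=C(N)\[C:4](=N/[H])[C:5](=[O:7])[NH:2]N`, C5 is a carbonyl carbon: it carries O7 by a double bond and stands between C4 and N2. C4 carries an imine group, whose nitrogen bears one hydrogen, and it is joined to a further carbon, the centre of an amidine unit with its own imine nitrogen and an amino group. N2 bears one hydrogen and a terminal amino group. C4 and N2 are each bonded to C5 and are not bonded to each other. The reactant as drawn has no ring and no formal charge.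

Two bonds break, both at C5: C5-C4 and N2-C5. One bond forms: N2-C4, between the two atoms that C5 holds apart in the reactant. At the saddle point three of the four labelled atoms, C4, C5 and N2, form a ring, and C5-O7 lies outside that ring. Every hydrogen stays on the atom that carries it in the reactant. C5 and O7 depart as carbon monoxide, `[C-:5]#[O+:7]`, drawn with a triple bond between them, a formal positive charge on O7 and a formal negative charge on C5. The other product, `[H]/N=C(N)\[C:4](=N/[H])[NH:2]N`, has lost the carbonyl unit from the chain, and C4 now bears N2 directly.

Both barriers are electronic energies in the gas phase, counted from the minimum at the reactant end of the path, on geometries from B3LYP-D3(BJ)/def2-SVP. 81.5 kcal/mol at M06-2X/def2-TZVP, 82.3 kcal/mol at ωB97M-V/def2-TZVP: this step's barrier moves by +0.8 kcal/mol between the two. Its class, 58 steps computed alike, has a median of +0.1 kcal/mol for that change, with eight of ten from -0.9 kcal/mol to +0.8 kcal/mol: this step lies at the upper edge of that span. The class's median move, +0.1 kcal/mol, is small: what counts on a next step of this class computed alike is the allowance: the barrier at M06-2X/def2-TZVP with the median added came within 1.0 kcal/mol of the barrier at ωB97M-V/def2-TZVP in eight of ten or more of these steps. For this step too the sum came within the allowance: 81.6 kcal/mol, 0.7 kcal/mol from its barrier at ωB97M-V/def2-TZVP; taken as it is, the barrier at M06-2X/def2-TZVP misses that at ωB97M-V/def2-TZVP by 0.8 kcal/mol; this step is one of the 58 steps counted.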